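`CO[Si](OC)(OC)/[CH:2]=[CH:1]\[CH2:3][O:5][CH:6]=[CH2:8]`

Reading the drawing first: the trimethoxysilyl group sits on C2, C2 is double-bonded to C1, C3 is a methylene group between C1 and O5, and O5 carries the vinyl unit of C6 and C8, with C8 as its methylene end. Drawn out, the step is `CO[Si](OC)(OC)/[CH:2]=[CH:1]\[CH2:3][O:5][CH:6]=[CH2:8]>>CO[Si](OC)(OC)[C@H:2]([CH2:8][CH:6]=[O:5])[CH:1]=[CH2:3]`. As drawn, from left to right, this step is a Claisen-type [3,3]-sigmatropic rearrangement of an allyl vinyl or allyl aryl ether, sulfide or amine. C8-C2 forms and O5-C3 breaks. C6-O5 and C3-C1 each rise to a double bond, while C8-C6 and C1-C2 each drop to a single bond. In the calculation, the reacting atoms form a ring of six atoms at the transition state, in a chair.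

The forecaster mistakenly reasoned that the chair would keep the silyl group away from the vinyl ether end, when in a chair the Z double bond puts that group pseudo-axial, on the same face as the hydrogen on C6. On the forecaster's premise, that group should raise the barrier only mildly over the unsubstituted parent. The forecaster thought that silicon should help a little with positive character developing at C2, and that this would nudge the barrier down, but the premise is probably mistaken, as silicon mainly stabilizes positive charge at the β carbon and C2 is the α carbon. No large acceleration would be expected from the vinyl ether part, which has no strong donor. For the energy of the whole step, the forecaster reasoned that swapping a carbon-oxygen single bond and a carbon-carbon double bond for a carbon-oxygen double bond and a carbon-carbon single bond should give the usual strong drive. The forecaster judged the move of silicon from a vinylic to a saturated carbon to be roughly neutral, perhaps slightly favorable.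

Now the height of the climb, and first the convention: energies are given in electronic energy at ωB97M-V/def2-TZVP//B3LYP-D3(BJ)/def2-SVP in the gas phase, unless something else is named, and a barrier is counted from the reactant at its lowest located minimum. The calculation gives a barrier in electronic energy above the reactant at its lowest located minimum at ωB97M-V/def2-TZVP//B3LYP-D3(BJ)/def2-SVP in the gas phase that comes to 33.1 kcal/mol. The blind forecast of 27.0 kcal/mol for the barrier in electronic energy above the reactant at its lowest located minimum at ωB97M-V/def2-TZVP//B3LYP-D3(BJ)/def2-SVP in the gas phase came out 6.1 kcal/mol too low.

Next, the kind of energy. With zero-point energy included, the saddle point comes with a barrier in electronic energy with zero-point energy above the reactant at its lowest located minimum at ωB97M-V/def2-TZVP//B3LYP-D3(BJ)/def2-SVP in the gas phase that comes to 31.5 kcal/mol. Enthalpy brings a barrier in enthalpy above the reactant at its lowest located minimum at ωB97M-V/def2-TZVP//B3LYP-D3(BJ)/def2-SVP in the gas phase that comes to 31.2 kcal/mol. Free energy brings a barrier in free energy (harmonic, 1 atm) above the reactant at its lowest located minimum at ωB97M-V/def2-TZVP//B3LYP-D3(BJ)/def2-SVP in the gas phase that comes to 32.4 kcal/mol.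

The treatment of low modes after Grimme gives each vibration an entropy between that of a harmonic oscillator and that of a free rotor, closer to the rotor the softer the vibration, while zero-point energy and enthalpy stay harmonic. With it, the saddle point has a barrier in free energy (low modes after Grimme, 1 atm) above the reactant at its lowest located minimum at ωB97M-V/def2-TZVP//B3LYP-D3(BJ)/def2-SVP in the gas phase that comes to 32.2 kcal/mol. Changing the standard state yields a barrier in free energy (harmonic, 1 M) above the reactant at its lowest located minimum at ωB97M-V/def2-TZVP//B3LYP-D3(BJ)/def2-SVP in the gas phase that comes to 32.4 kcal/mol, and with the low-mode treatment a barrier in free energy (low modes after Grimme, 1 M) above the reactant at its lowest located minimum at ωB97M-V/def2-TZVP//B3LYP-D3(BJ)/def2-SVP in the gas phase that comes to 32.2 kcal/mol.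

The same terms can be followed on the geometry functional alone. There, going from electronic energy to electronic energy with zero-point energy at B3LYP-D3(BJ)/def2-SVP in the gas phase lowers the barrier, counted from the reactant at its lowest located minimum, by 1.6 kcal/mol. Likewise, going from electronic energy to enthalpy at B3LYP-D3(BJ)/def2-SVP in the gas phase lowers the barrier, counted from the reactant at its lowest located minimum, by 1.9 kcal/mol. For the free energy, going from electronic energy to free energy (harmonic, 1 atm) at B3LYP-D3(BJ)/def2-SVP in the gas phase moves the barrier, counted from the reactant at its lowest located minimum, by 0.7 kcal/mol, which counts as about the same. With the low modes treated, going from electronic energy to free energy (low modes after Grimme, 1 atm) at B3LYP-D3(BJ)/def2-SVP in the gas phase moves the barrier, counted from the reactant at its lowest located minimum, by 0.9 kcal/mol, which counts as about the same.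

Then the starting point of the count. Measured from the end of the path itself, the step has a barrier in electronic energy above the minimum at the reactant end of the path at ωB97M-V/def2-TZVP//B3LYP-D3(BJ)/def2-SVP in the gas phase that comes to 31.3 kcal/mol.

Now where the step leads. The path ends with a reaction energy in electronic energy between the minima at the two ends of the path at ωB97M-V/def2-TZVP//B3LYP-D3(BJ)/def2-SVP in the gas phase that comes to -15.0 kcal/mol. The geometry functional has a reaction energy in electronic energy between the minima at the two ends of the path at B3LYP-D3(BJ)/def2-SVP in the gas phase that comes to -14.7 kcal/mol. The relaxed molecules show a reaction energy in electronic energy between the separate, relaxed molecules of the two sides at ωB97M-V/def2-TZVP//B3LYP-D3(BJ)/def2-SVP in the gas phase that comes to -16.9 kcal/mol. The blind forecast of -18.0 kcal/mol for the reaction energy in electronic energy between the separate, relaxed molecules of the two sides at ωB97M-V/def2-TZVP//B3LYP-D3(BJ)/def2-SVP in the gas phase came out 1.1 kcal/mol too low, which counts as a hit.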